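`CC[C:4](=[O:6])/[C:7](Br)=[C:3](/C)[O:9][Si:2](C)(C)C`

How high is the barrier when the trimethylsilyl group moves from O9 to O6 in this bromine compound, and what does the transition state look like?

On seeing the structures, the forecaster thought of a silyl group swinging between two oxygens across a three-carbon bridge. Let us first read that bridge off the drawing, slowly. In `CC[C:4](=[O:6])/[C:7](Br)=[C:3](/C)[O:9][Si:2](C)(C)C` the silicon Si2 sits on O9, and O9 is bonded to C3. C3 carries a methyl group and is double-bonded to C7, the carbon with the bromine. C7 is joined to C4, which carries an ethyl group and the carbonyl oxygen O6. In `CC/[C:4]([O:6][Si:2](C)(C)C)=[C:7](\Br)[C:3](C)=[O:9]` the two ends have traded roles: O6-Si2 forms and O9-Si2 breaks. C4-C7 and C3-O9 each rise to a double bond, while O6-C4 and C7-C3 each drop to a single bond.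

Now back to the reasoning from the structures. The forecaster pictured silicon between the two oxygens, with O6 and O9 in the apical sites of a trigonal bipyramid and the three methyl groups in the belt around it. It expected both silicon-oxygen bonds to be stretched beyond a normal single bond and to stay shorter than a non-bonded contact. The forecaster reasoned that the two halves were almost alike, with an ethyl group on one end and a methyl group on the other. The forecaster concluded that the transition state should be nearly symmetric and central on the path. The forecaster reasoned that the bromine on C7 would act on both sides of the exchange and that its net effect on the barrier would be small. The forecaster judged that a silyl shift between two such oxygens would be intrinsically easy, and that the extra contact at silicon would carry an electronic cost.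

Let us go to the calculation now, one item at a time. First, how the energies are counted: energies are given in electronic energy at ωB97M-V/def2-TZVP//B3LYP-D3(BJ)/def2-SVP in the gas phase, unless something else is named, and a barrier is counted from the reactant at its lowest located minimum. The two sides of the exchange are separated by a reaction energy of -0.1 kcal/mol in electronic energy between the separate, relaxed molecules of the two sides at ωB97M-V/def2-TZVP//B3LYP-D3(BJ)/def2-SVP in the gas phase. For the climb between them, the calculation gives a 9.6 kcal/mol barrier in electronic energy above the reactant at its lowest located minimum at ωB97M-V/def2-TZVP//B3LYP-D3(BJ)/def2-SVP in the gas phase. The blind forecast of 15.0 kcal/mol for the barrier in electronic energy above the reactant at its lowest located minimum at ωB97M-V/def2-TZVP//B3LYP-D3(BJ)/def2-SVP in the gas phase lies 5.4 kcal/mol over the calculated value.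

Next, the two bonds at silicon. The path begins with O9-Si2 measuring 1.73 Å at the reactant end of the path and ends with O6-Si2 measuring 1.73 Å at the product end of the path. The optimised saddle point has O6-Si2 measuring 1.95 Å at the transition state. The forecast of 2.02 Å for O6-Si2 is 0.07 Å longer than the calculated value and counts as a hit. The bond that silicon is leaving shows O9-Si2 measuring 1.95 Å. The forecast of 1.98 Å for O9-Si2 is 0.03 Å longer than the calculated value and counts as a hit. Side by side, O6-Si2 at the transition state, 1.95 Å, and O9-Si2, 1.95 Å, are about the same.

Before we ask how far the bonds have come, one convention is needed: by bond order is meant the Wiberg bond order in the IAO basis, by charge the IAO charge, at B3LYP-D3(BJ)/def2-SVP. At the saddle point the calculation has a bond order of 0.44 for O6-Si2 at the transition state and a bond order of 0.44 for O9-Si2. The bridge carbons carry a bond order of 1.32 for C4-C7 and a bond order of 1.33 for C7-C3. The two carbon-oxygen links of the frame carry a bond order of 1.41 for C3-O9 and a bond order of 1.41 for O6-C4.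

The charges deserve a look as well, atom by atom. The oxygen giving up silicon has a charge of -0.52 e on O9 at the reactant end of the path and a charge of -0.46 e on O9 at the transition state. The oxygen receiving it has a charge of -0.45 e on O6 at the reactant end of the path and a charge of -0.46 e on O6 at the transition state. Silicon itself has a charge of 1.29 e on Si2 at the reactant end of the path and a charge of 1.25 e on Si2 at the transition state.

Last comes your question about the look of the transition state. O6-Si2 has covered 62% of the way to its product bond order, and O9-Si2 has covered 38% of the way to its product bond order. On average the two forming and breaking bonds stand at 50% of their change in bond order, with a synchronicity of 0.76 at the transition state. The blind forecast that the transition state would be central holds: the transition state is central.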